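What happens to this cycloaddition when the group on the nitrone nitrogen is changed from ethyl to cyclopropyl?

Let us start with the drawings, as they already tell you a good deal. The cyclopropyl member is `C1CC1[N+:5](=[CH2:2])[O-:6].CC(C)OC[C:7]#[CH:4]>>CC(C)OC[C:7]1=[CH:4][CH2:2][N:5](C2CC2)[O:6]1`, and the ethyl member is `CC[N+:5](=[CH2:2])[O-:6].CC(C)OC[C:7]#[CH:4]>>CC[N:5]1[CH2:2][CH:4]=[C:7](COC(C)C)[O:6]1`. The alkyne is the same in both: its end carbon C4 carries a hydrogen, and its inner carbon C7 carries the isopropoxymethyl group. In the nitrone, C2 is the methylene end, O6 is the oxygen, and N5 stands between them. C2-C4 and O6-C7 form, C2-N5 drops to a single bond, C4-C7 drops to a double bond, and a ring of five atoms closes. The group that varies sits on N5. That atom gains no new bond of its own, but it is bonded to both C2 and O6.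

A blind forecast came first, made from the structures alone. The forecaster reasoned that a cyclopropyl ring on N5 would donate into the nitrone better than an ethyl group. It reasoned that this donation would raise the filled frontier orbital of the dipole a little. That should lower the barrier slightly with an unactivated alkyne. The forecaster concluded that the two barriers would be essentially the same, with the cyclopropyl member nominally the lower of the two.

Energies need a convention: energies are given in electronic energy at ωB97M-V/def2-TZVP//B3LYP-D3(BJ)/def2-SVP in the gas phase and a barrier is counted from the separated molecules, unless something else is named. The blind forecast that the two barriers would come out about the same does not hold: the barrier in electronic energy above the separated molecules at ωB97M-V/def2-TZVP//B3LYP-D3(BJ)/def2-SVP in the gas phase for the ethyl member, 11.2 kcal/mol, is lower than that for the cyclopropyl member, 12.3 kcal/mol. In the calculation, the barrier in electronic energy above the separated molecules at ωB97M-V/def2-TZVP//B3LYP-D3(BJ)/def2-SVP in the gas phase of the cyclopropyl member lies 1.1 kcal/mol above that of the ethyl member. On the size of that gap, the blind forecast of 0.5 kcal/mol for the gap between the two barriers in electronic energy above the separated molecules at ωB97M-V/def2-TZVP//B3LYP-D3(BJ)/def2-SVP in the gas phase came out 0.6 kcal/mol too small.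

Now look inside each transition state. Charges are IAO charges and bond orders are Wiberg bond orders in the IAO basis, at B3LYP-D3(BJ)/def2-SVP. The transition state is early in both members. The atoms bonded to N5 that take part are C2 and O6. The bonds to ask about are C2-C4 and O6-C7, and then the charges on their four atoms. Placing the two structures side by side, the two members are about the same in the mean share of their change in bond order that the two forming bonds have made, the charge on C2, the charge on O6, the charge on C4, the charge on C7 and the synchronicity, all at the transition state.

Next, look at where the step ends. The reaction energy in electronic energy between the separate, relaxed molecules of the two sides at ωB97M-V/def2-TZVP//B3LYP-D3(BJ)/def2-SVP in the gas phase for the ethyl member, -52.1 kcal/mol, is higher than that for the cyclopropyl member, -53.3 kcal/mol. Finally, the barrier in electronic energy above the separated molecules at B3LYP-D3(BJ)/def2-SVP in the gas phase for the ethyl member, 6.0 kcal/mol, is lower than that for the cyclopropyl member, 7.2 kcal/mol.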